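`COC[N:8]=[N+:5]=[N-:7].COCC[C:2]#[CH:4]>>COCC[c:2]1[n:7][n:5][n:8](COC)[cH:4]1`

`COC[N:8]=[N+:5]=[N-:7].COC(=O)OC[C:2]#[CH:4]>>COC[n:8]1[n:5][n:7][c:2](COC(=O)OC)[cH:4]1`

The two reactions drawn here belong to one class: read from left to right, each is a 1,3-dipolar cycloaddition of an azide to an alkyne.

The single change between the two structures lies in the alkyne: the methoxymethyl member carries a methoxymethyl group on the methylene carbon attached to C2, and the methoxycarbonyloxy member carries a methoxycarbonyloxy group on that same methylene carbon. The changed group therefore stands on neither reacting carbon but on an atom next to one; the methylene carbon lies between it and C2, so the group is two bonds from C2. Both alkynes are terminal, with a hydrogen on C4 and the chain on C2. The azide is one and the same molecule in both members, methoxymethyl azide, with its methoxymethyl group on N8, N5 as the central nitrogen with a formal positive charge, and N7 as the terminal nitrogen with a formal negative charge. In both members two bonds form, N8-C4 and N7-C2, and no bond breaks. C4-C2, the triple bond of the alkyne, and N5-N7 remain in the product as bonds of the new ring. The product of each member is a triazole, a five-membered ring of three nitrogen atoms and two carbon atoms. In that ring N8 bears the methoxymethyl group of the azide, C4 bears its hydrogen, and C2 bears the methylene carbon with the changed group.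

One set of geometries, from B3LYP-D3(BJ)/def2-SVP, serves both kinds of energy, and the harmonic frequencies come from there too; the level and the medium stay the same throughout: B3LYP-D3(BJ)/def2-SVP, in the gas phase; the two barriers have one kind of zero: the separated molecules; a gap is called only where it is larger than 1.0 kcal/mol; a zero-point-corrected energy holds the electronic energy and the zero-point energy of the harmonic vibrations.

In electronic energy, the methoxymethyl member has a barrier of 15.0 kcal/mol and the methoxycarbonyloxy member one of 11.2 kcal/mol: the two lie 3.8 kcal/mol apart, and the methoxycarbonyloxy member has the lower barrier.

In the zero-point-corrected energy the calculation gives 15.6 kcal/mol for the methoxymethyl member and 12.0 kcal/mol for the methoxycarbonyloxy member; the methoxycarbonyloxy member's is the lower by 3.6 kcal/mol.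

From electronic energy to the zero-point-corrected energy the methoxymethyl member's barrier moves by +0.6 kcal/mol and the methoxycarbonyloxy member's by +0.8 kcal/mol: the gap (the methoxycarbonyloxy member's barrier less the methoxymethyl member's) goes from -3.8 kcal/mol to -3.6 kcal/mol and so moves by 0.2 kcal/mol.

Among 420 counted pairs that 327 reactions of the class form, 0.7 kcal/mol is the median size of a barrier's move and 0.1 kcal/mol that of a gap's; eight of ten gaps move by 0.2 kcal/mol or less; the order that is called in electronic energy, in 226 pairs, stands in the zero-point-corrected energy in 208, is turned round in none and is too close to call in 18; this pair is one of those counted.

As for a further pair of this class, the gap in electronic energy stands for the gap in the zero-point-corrected energy, give or take 0.2 kcal/mol in eight cases of ten; the barriers themselves move at least twice as far: 0.7 kcal/mol in the median against 0.1 kcal/mol; the 0.2 kcal/mol comes from the spread of the gaps' moves and holds nothing of the error of the harmonic treatment.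

Here the gap moves by 0.2 kcal/mol and so lies within the 0.2 kcal/mol that eight of ten keep; the pair's order holds: the methoxycarbonyloxy member has the lower barrier in electronic energy and in the zero-point-corrected energy.

How often such an estimate holds was counted on some computed cases of the class; for further cases it may hold less often.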